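Start with what sits on the reacting atoms in `[CH:5]#[N+:6][CH2-:3].C[C:8](C)=[CH:2]C#N>>C[C:8]1(C)[CH2:3][N:6]=[CH:5][C@@H:2]1C#N`. One partner is a chain of three heavy atoms, C5, N6 and C3. C5 bears one hydrogen and a triple bond to N6. N6 carries a formal plus charge, and C3, a methylene end with two hydrogens, carries a formal minus charge. The other partner is an alkene. C8 bears two methyl groups and no hydrogen; C2 bears one hydrogen and the cyano group.

Both ends of the chain are carbon and both ends of the double bond are carbon, so two new carbon-carbon bonds can join the partners into a ring. The product as drawn shows which end goes where. C5 is bonded to C2, the carbon with the cyano group, and C3 is bonded to C8, the carbon with the two methyl groups. C5-C2 forms, C3-C8 forms, and C2-C8 drops to a single bond. Nothing leaves: every atom of both partners stands in the product.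

Counting around the product gives a five-membered ring of C8, C3, N6, C5 and C2. The ring holds one carbon-nitrogen double bond, drawn between N6 and C5. C2, C8 and C3 each go from three neighbours to four, and C5 goes from two neighbours to three. C2 now has four different groups on it, namely hydrogen, the cyano group, C5 and C8, and the product is drawn as one of its two mirror forms. C8, with its two methyl groups, is no such centre.

What remains is the height of the barrier for this step. No structure was relaxed in a solvent: each number there rests on single points at the gas-phase geometries and is set against the gas phase; energies are electronic, at B3LYP-D3(BJ)/def2-SVP, the barrier counted from the complex of the two partners; 0.5 kcal/mol or less counts as about the same. The calculation gives this step a barrier of 12.9 kcal/mol in the gas phase. For acetonitrile, the conductor-like model lowers the barrier by 1.8 kcal/mol; SMD lowers it by 1.4 kcal/mol. For toluene, the conductor-like model lowers the barrier by 0.9 kcal/mol; SMD lowers it by 0.5 kcal/mol: the second counts as about the same as in the gas phase. Of the two solvents in the conductor-like model, acetonitrile gives the lower barrier, by 0.9 kcal/mol. By charge is meant the IAO charge. The labelled atoms are C5, N6 and C3 of the three-atom partner and C2 and C8 of the alkene; at them C5-C2 and C3-C8 form and C2-C8 drops to a single bond. At the transition state the labelled atoms bear 0.28 e less charge, signs aside, than at the reactant end of the path. Of every 100 steps computed alike whose labelled atoms bear over 0.10 e less charge, signs aside, at the transition state, acetonitrile in the conductor-like model lowers the barrier in 31, leaves it about the same in 37 and raises it in 32: this step is one of the 31 with the lower barrier; in SMD acetonitrile lowers this step's barrier.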